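Two bonds have to be made in `[CH2:9]=[S+:3][O-:5].O=C/[CH:1]=[CH:8]/c1ccco1>>O=C[C@H:1]1[CH2:9][S:3][O:5][C@@H:8]1c1ccco1`: C9-C1 and O5-C8. No bond is drawn as broken outright. C1-C8 drops to a single bond. C9-S3 drops to a single bond. S3-O5 is drawn single on both sides.

As drawn, from left to right, this step is a 1,3-dipolar cycloaddition of a sulfine (a thiocarbonyl oxide) to an alkene.

I take each partner in turn. In `[CH2:9]=[S+:3][O-:5]` the chain runs C9, S3, O5. C9 is a methylene end, double-bonded to S3. S3 carries the formal positive charge and O5 the formal negative one. In `O=C/[CH:1]=[CH:8]/c1ccco1`, C1 and C8 share the double bond. C1 bears the formyl group. C8 bears the furan ring. So C9 has to meet C1, and O5 has to meet C8.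

Now the other side. `O=C[C@H:1]1[CH2:9][S:3][O:5][C@@H:8]1c1ccco1` carries a five-membered ring. I walk it: C1, C9, S3, O5, C8, and back to C1. The formyl group stays on C1. The furan ring stays on C8. Neither S3 nor O5 carries a formal charge there.

The calculation has an endo, s-cis transition state, with formyl as the reference group. Its reacting atoms form a ring of five atoms. Three things stay open for me: how high the barrier stands, where the transition state lies, and how far the bonds have come there.

Before any number I fix the ground. The level is B3LYP-D3(BJ)/def2-SVP in the gas phase and the energies are given in electronic energy, unless something else is named; a barrier is counted from the complex of the two partners. The bond orders are of Wiberg's kind, in the IAO basis. Along the path the bonds change in one stage.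

I look at C9-C1 and O5-C8. At 4% of the stretch of the path in which the bonds change the electronic energy at B3LYP-D3(BJ)/def2-SVP in the gas phase is 5.9 kcal/mol above the complex of the two partners, with C9-C1 at 2.74 Å (bond order 0.06), O5-C8 at 2.54 Å (0.07).

How high is the barrier? The calculation finds a barrier in electronic energy above the complex of the two partners at B3LYP-D3(BJ)/def2-SVP in the gas phase that comes to 14.7 kcal/mol. Beside it I set a barrier in electronic energy above the complex of the two partners at ωB97M-V/def2-TZVP//B3LYP-D3(BJ)/def2-SVP in the gas phase that comes to 21.9 kcal/mol.

Where does the transition state lie? The transition state comes at 45% of the stretch of the path in which the bonds change. How far have the bonds come there? Judged by how far the bond changes have come, the transition state is early.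

I return to C9-C1 and O5-C8. At 45% of the stretch of the path in which the bonds change the electronic energy at B3LYP-D3(BJ)/def2-SVP in the gas phase is 14.7 kcal/mol above the complex of the two partners, with C9-C1 at 2.12 Å (bond order 0.42), O5-C8 at 2.21 Å (0.30). The point at 45% of that stretch is not the path's end: its energy stands 39.3 kcal/mol above the minimum at the product end of the path. The calculation gives a reaction energy of -24.6 kcal/mol in electronic energy between the minima at the two ends of the path at B3LYP-D3(BJ)/def2-SVP in the gas phase.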